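`N#CC[C:6]1(CC#N)[CH2:1][C:5](=O)[CH2:8]1`

The bonds C1-C6 and C8-C5 are the two that break in `N#CC[C:6]1(CC#N)[CH2:1][C:5](=O)[CH2:8]1>>N#CC[C:6](CC#N)=[CH2:8].O=[C:5]=[CH2:1]`. The step drawn here, read from left to right, is a [2+2] cycloreversion of a cyclobutanone to a ketene and an alkene. The reactant `N#CC[C:6]1(CC#N)[CH2:1][C:5](=O)[CH2:8]1` contains a four-membered ring of C1, C5, C6 and C8. C5 is the carbonyl carbon of that ring and carries the oxygen. C1 and C8 are the two ring methylene carbons, one on each side of C5. C6 stands across the ring from C5, is bonded to C1 and C8, and bears two cyanomethyl groups and no hydrogen. C1-C6 and C8-C5 are opposite edges of the ring. The alkene `[CH2:8]=[C:6](CC#N)CC#N` contains C6 and C8: C6-C8 rises to a double bond, with both cyanomethyl groups on C6 and two hydrogens on C8. The ketene `[CH2:1]=[C:5]=O` contains C1 and C5: C1-C5 rises to a double bond, with the oxygen on C5 and two hydrogens on C1. The barriers told here are electronic energies, all at B3LYP-D3(BJ)/def2-SVP; no structure was relaxed in a solvent model: each such model acts on the gas-phase geometries as they are; a barrier is counted from the reactant at its lowest located minimum. For this step the calculation gives a barrier of 49.4 kcal/mol in a conductor-like polarizable continuum model of acetonitrile and of 50.3 kcal/mol in the SMD (solvation model based on density) continuum model of acetonitrile: the change of model shifts the barrier by +0.9 kcal/mol. Taking the 53 counted steps of the class together, a median shift of +1.1 kcal/mol is found, and a span of +0.8 kcal/mol to +1.4 kcal/mol for eight of ten; this step is one of the counted; it lies within that span. When a further step of the class is taken up, the class's rule gives that step's barrier in the SMD model of acetonitrile as the one in the conductor-like model of acetonitrile plus 1.1 kcal/mol; the margin that goes with the estimate is 0.3 kcal/mol (so far does the span reach from its median); that margin is on the change of model alone. Taking this step as the case, 49.4 kcal/mol plus 1.1 kcal/mol is 50.5 kcal/mol; the barrier computed in the SMD model of acetonitrile is 50.3 kcal/mol; the two lie 0.2 kcal/mol apart, inside the margin; had nothing been added, 0.9 kcal/mol would lie between the two.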